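The bonds to watch are all in this drawing: `C[C:7]1=[C:5](c2ccoc2)[CH2:9][S:6](=O)(=O)[CH2:8]1>>C[C:7]([C:5](c1ccoc1)=[CH2:9])=[CH2:8].O=[S:6]=O`. Two bonds break: C9-S6 and C8-S6. Meanwhile C9-C5 rises to a double bond, C7-C8 rises to a double bond and C5-C7 drops to a single bond. What are you looking at on the left? The reactant has a five-membered ring with sulfur in it. S6 carries two oxygens, C7 carries a methyl group and C5 carries a furan ring. On the right, S6 has left the carbons and taken both its oxygens with it.

The step drawn here, read from left to right, is a cheletropic loss of sulfur dioxide from a 3-sulfolene to a diene.

Now the question for today. How high is the barrier of this step? And when somebody quotes that barrier, what exactly is being quoted? How far does the number move when you change the kind of energy, and how far when you keep the geometries and change the level? One saddle point can carry several numbers, all of them correct.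

You need a convention before any number: unless something else is named, an energy here is an electronic energy at ωB97M-V/def2-TZVP on geometries from B3LYP-D3(BJ)/def2-SVP in the gas phase, and a barrier is counted from the reactant at its lowest located minimum. How high, then, is the climb? For this step the calculation arrives at a barrier in electronic energy above the reactant at its lowest located minimum at ωB97M-V/def2-TZVP//B3LYP-D3(BJ)/def2-SVP in the gas phase that comes to 36.1 kcal/mol.

Now walk through the kinds of energy, one at a time. What does zero-point energy do? The next stop is a barrier in electronic energy with zero-point energy above the reactant at its lowest located minimum at ωB97M-V/def2-TZVP//B3LYP-D3(BJ)/def2-SVP in the gas phase that comes to 34.3 kcal/mol.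

And enthalpy? The enthalpy of activation is the difference in enthalpy between the transition state and the reactant at constant pressure. Here you have a barrier in enthalpy above the reactant at its lowest located minimum at ωB97M-V/def2-TZVP//B3LYP-D3(BJ)/def2-SVP in the gas phase that comes to 34.5 kcal/mol.

What about free energy? You now read a barrier in free energy (harmonic, 1 atm) above the reactant at its lowest located minimum at ωB97M-V/def2-TZVP//B3LYP-D3(BJ)/def2-SVP in the gas phase that comes to 34.0 kcal/mol. Does the treatment of the low modes matter? The calculation has a barrier in free energy (low modes after Grimme, 1 atm) above the reactant at its lowest located minimum at ωB97M-V/def2-TZVP//B3LYP-D3(BJ)/def2-SVP in the gas phase that comes to 34.0 kcal/mol. And the standard state? You find a barrier in free energy (harmonic, 1 M) above the reactant at its lowest located minimum at ωB97M-V/def2-TZVP//B3LYP-D3(BJ)/def2-SVP in the gas phase that comes to 34.0 kcal/mol. With both changes in place, there is a barrier in free energy (low modes after Grimme, 1 M) above the reactant at its lowest located minimum at ωB97M-V/def2-TZVP//B3LYP-D3(BJ)/def2-SVP in the gas phase that comes to 34.0 kcal/mol.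

Now turn to the level of theory: same geometries, other levels. Keeping the structures of the saddle point and of the minima on both sides as B3LYP-D3(BJ)/def2-SVP gave them, the barrier in electronic energy above the reactant at its lowest located minimum in the gas phase is 21.8 kcal/mol at B3LYP-D3(BJ)/def2-SVP, 30.3 kcal/mol at M06-2X/6-311+G(d,p), 34.6 kcal/mol at PBE0-D3(BJ)/def2-TZVP, 36.4 kcal/mol at ωB97X-D/def2-TZVP and 36.1 kcal/mol at ωB97M-V/def2-TZVP.

How large is each step away from the level that made the geometries? Take them in turn. Going from B3LYP-D3(BJ)/def2-SVP to M06-2X/6-311+G(d,p)//B3LYP-D3(BJ)/def2-SVP, in electronic energy in the gas phase, raises the barrier, counted from the reactant at its lowest located minimum, by 8.5 kcal/mol. Next, going from B3LYP-D3(BJ)/def2-SVP to PBE0-D3(BJ)/def2-TZVP//B3LYP-D3(BJ)/def2-SVP, in electronic energy in the gas phase, raises the barrier, counted from the reactant at its lowest located minimum, by 12.9 kcal/mol. Then, going from B3LYP-D3(BJ)/def2-SVP to ωB97X-D/def2-TZVP//B3LYP-D3(BJ)/def2-SVP, in electronic energy in the gas phase, raises the barrier, counted from the reactant at its lowest located minimum, by 14.7 kcal/mol.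

Where does the step lead, once `C=C(C)C(=C)c1ccoc1` and `O=S=O` have formed? You have a reaction energy in electronic energy between the minima at the two ends of the path at B3LYP-D3(BJ)/def2-SVP in the gas phase that comes to 1.4 kcal/mol. Beside it stands a reaction energy in electronic energy between the minima at the two ends of the path at ωB97M-V/def2-TZVP//B3LYP-D3(BJ)/def2-SVP in the gas phase that comes to 15.3 kcal/mol.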